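Bonds to make in `C[C:6]([CH:7]=[CH2:5])=[CH2:8].CC(=O)OC[CH:9]=[O:3]>>CC(=O)OC[C@H:9]1[CH2:8][C:6](C)=[CH:7][CH2:5][O:3]1`: C8-C9 and C5-O3. C8 and C5 are the two ends of the diene, and C9 and O3 are the two ends of the carbonyl group. The drawn double bonds C8-C6, C7-C5 and C9-O3 each drop to a single bond, and C6-C7 rises to a double bond. Reading round the product: O3, C5, C7, C6, C8, C9, so a ring of six atoms closes. The methyl group stays on C6, and the acetoxymethyl group stays on C9.

As drawn, from left to right, this step is a hetero-Diels-Alder reaction of a diene with a heterodienophile.

The saddle point here is the exo one, and its reacting atoms form a ring of six atoms. It was optimised at B3LYP-D3(BJ)/def2-SVP, as were the minima on both sides, and every other level is a single point on those geometries. Open questions for later me: which way does each other level shift the barrier, and by how much? How high is the barrier at each level? What happens to the reaction energy?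

The setting, unless another is named: electronic energy, B3LYP-D3(BJ)/def2-SVP, the gas phase, with a barrier measured from the separated molecules.

Shifts come before absolute values. Start with a new basis set and the same functional: set against B3LYP-D3(BJ)/def2-SVP, B3LYP-D3(BJ)/def2-TZVP//B3LYP-D3(BJ)/def2-SVP raises the barrier, counted from the separated molecules, by 3.3 kcal/mol; both barriers are in electronic energy in the gas phase. Next is a new functional on the original basis set: set against B3LYP-D3(BJ)/def2-SVP, PBE0-D3(BJ)/def2-SVP//B3LYP-D3(BJ)/def2-SVP lowers the barrier, counted from the separated molecules, by 1.6 kcal/mol; both barriers are in electronic energy in the gas phase. Then that functional gets the other basis set: set against B3LYP-D3(BJ)/def2-SVP, PBE0-D3(BJ)/def2-TZVP//B3LYP-D3(BJ)/def2-SVP moves the barrier, counted from the separated molecules, by 0.8 kcal/mol: the two values count as about the same; both barriers are in electronic energy in the gas phase. The third functional closes the series: set against B3LYP-D3(BJ)/def2-SVP, ωB97X-D/def2-TZVP//B3LYP-D3(BJ)/def2-SVP raises the barrier, counted from the separated molecules, by 6.6 kcal/mol; both barriers are in electronic energy in the gas phase.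

Now for the heights themselves, with the levels in the same order. Keeping the structures of the saddle point and of the minima on both sides as B3LYP-D3(BJ)/def2-SVP gave them, the barrier in electronic energy above the separated molecules in the gas phase is 19.1 kcal/mol at B3LYP-D3(BJ)/def2-SVP, 22.4 kcal/mol at B3LYP-D3(BJ)/def2-TZVP, 17.5 kcal/mol at PBE0-D3(BJ)/def2-SVP, 19.9 kcal/mol at PBE0-D3(BJ)/def2-TZVP and 25.7 kcal/mol at ωB97X-D/def2-TZVP.

Reaction energies get their own entry, again in that order. The starting entry is a -29.9 kcal/mol reaction energy between the separate, relaxed molecules of the two sides, in electronic energy at B3LYP-D3(BJ)/def2-SVP in the gas phase. The second entry is a -22.0 kcal/mol reaction energy between the separate, relaxed molecules of the two sides, in electronic energy at B3LYP-D3(BJ)/def2-TZVP//B3LYP-D3(BJ)/def2-SVP in the gas phase. Third on my list comes a -38.3 kcal/mol reaction energy between the separate, relaxed molecules of the two sides, in electronic energy at PBE0-D3(BJ)/def2-SVP//B3LYP-D3(BJ)/def2-SVP in the gas phase. Fourth comes a -32.0 kcal/mol reaction energy between the separate, relaxed molecules of the two sides, in electronic energy at PBE0-D3(BJ)/def2-TZVP//B3LYP-D3(BJ)/def2-SVP in the gas phase. The series ends with a -27.9 kcal/mol reaction energy between the separate, relaxed molecules of the two sides, in electronic energy at ωB97X-D/def2-TZVP//B3LYP-D3(BJ)/def2-SVP in the gas phase.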